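Question: follow the reaction `Br[C:1]#[N+:4][O-:7].CSC1=CC(=O)[CH:6]=[CH:5]C1=O>>CSC1=CC(=O)[C@@H:6]2[C:1](Br)=[N:4][O:7][C@@H:5]2C1=O` from the structures along its path, and state where the transition state lies and how high the barrier is.

One partner is `Br[C:1]#[N+:4][O-:7]`. Bromine sits on C1, C1 is triply bonded to N4, and N4, with the formal positive charge, is bonded to O7, with the formal negative charge. The other partner is `CSC1=CC(=O)[CH:6]=[CH:5]C1=O`, a six-membered ring with two carbonyl groups and a methylthio group. C5 and C6 are the two carbons of one ring double bond. Each of them bears one hydrogen and is bonded to a carbonyl carbon. The methylthio group stands on a carbon of the other ring double bond, and that carbon is bonded to the carbonyl carbon next to C5.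

Two bonds form, C1-C6 and O7-C5. C1-N4 is drawn triple on the left and double on the right. C6-C5 is drawn double on the left and single on the right. O7-N4 is drawn single on both sides. Bromine stays on C1. In `CSC1=CC(=O)[C@@H:6]2[C:1](Br)=[N:4][O:7][C@@H:5]2C1=O` a five-membered ring holds C1, N4, O7, C5 and C6, and it shares C5 and C6 with the six-membered ring.

As drawn, from left to right, this step is a 1,3-dipolar cycloaddition of a nitrile oxide to an alkene.

For the energies, unless something else is named, barriers are counted from the complex of the two partners and given in electronic energy, in the gas phase, at B3LYP-D3(BJ)/def2-SVP. For the bonds, charges are IAO charges and bond orders are Wiberg bond orders in the IAO basis.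

The atoms to look at on the climb are C1 with C6, and O7 with C5. In the calculation, the point at 26% of the stretch of the path in which the bonds change has an electronic energy at B3LYP-D3(BJ)/def2-SVP in the gas phase of 9.8 kcal/mol above the complex of the two partners, with 2.29 Å for C1-C6 (bond order 0.21), 2.39 Å for O7-C5 (0.15).

Where does the transition state lie? The transition state comes at 33% of the stretch of the path in which the bonds change. How far have the bond changes come there? Judged by how far the bond changes have come at the transition state, 25% on average (under 40% early, over 60% late), the transition state is early; the per cent of the stretch says where it lies on the way, which is another measure. How high is the barrier? The calculation gives a 10.1 kcal/mol barrier in electronic energy above the complex of the two partners at B3LYP-D3(BJ)/def2-SVP in the gas phase, beside a 13.2 kcal/mol barrier in electronic energy above the complex of the two partners at ωB97M-V/def2-TZVP//B3LYP-D3(BJ)/def2-SVP in the gas phase.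

On the far side of the transition state, the atoms to look at are again C1 with C6, and O7 with C5. The point at 97% of the stretch of the path in which the bonds change has an electronic energy at B3LYP-D3(BJ)/def2-SVP in the gas phase of 25.9 kcal/mol below the complex of the two partners, with 1.56 Å for C1-C6 (bond order 0.94), 1.64 Å for O7-C5 (0.81). The path goes on beyond the point at 97% of that stretch: the energy there is still 6.5 kcal/mol above the minimum at the product end of the path. The step comes out with a reaction energy of -32.4 kcal/mol in electronic energy between the minima at the two ends of the path at B3LYP-D3(BJ)/def2-SVP in the gas phase. This step's reaction energy is better taken from ωB97M-V/def2-TZVP, which on the same geometries gives -42.1 kcal/mol.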